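`Clc1cccc([N:2]=[N+:1]=[N-:7])c1.N#C[C:6]#[C:8]C#N`

Both reactions start from the same alkyne, `N#C[C:6]#[C:8]C#N`, whose triple-bonded carbons C6 and C8 each carry a cyano group. The azide differs in one group, the one on N2: a 3-chlorophenyl ring in `[N-]=[N+]=Nc1cccc(Cl)c1` and an ethyl group in `CCN=[N+]=[N-]`. The chlorine stands at the meta position of the ring. The reaction as drawn for the 3-chlorophenyl member is `Clc1cccc([N:2]=[N+:1]=[N-:7])c1.N#C[C:6]#[C:8]C#N>>N#C[c:6]1[n:2](-c2cccc(Cl)c2)[n:1][n:7][c:8]1C#N`. Two bonds form, N2-C6 and N7-C8. The product `N#C[c:8]1[n:7][n:1][n:2](-c2cccc(Cl)c2)[c:6]1C#N` holds a five-membered ring, with both cyano groups still in place. The varied group sits directly on an atom that gains a bond; N7 lies two bonds away from N2, at the other end of the azide.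

The forecaster reasoned that the azide would push electron density into the empty orbital of the triple bond. An ethyl group would raise the azide's donor level somewhat and would offer no conjugation. A 3-chlorophenyl ring should conjugate with the azide and should raise that level further. The meta chlorine should pull some of this back. The ring would also have to twist partly out of conjugation. The forecaster judged that the interaction with so electron-poor an alkyne would outweigh this distortion. The forecaster concluded that the 3-chlorophenyl member would have the lower barrier and that the chlorine and the distortion would eat into the gap.

Unless the sentence names something else, read every energy as electronic energy at ωB97M-V/def2-TZVP on geometries from B3LYP-D3(BJ)/def2-SVP in the gas phase and every barrier as measured from the separated molecules. The blind forecast that the 3-chlorophenyl member would have the lower barrier does not hold: the barrier in electronic energy above the separated molecules at ωB97M-V/def2-TZVP//B3LYP-D3(BJ)/def2-SVP in the gas phase for the 3-chlorophenyl member, 16.8 kcal/mol, is higher than that for the ethyl member, 13.2 kcal/mol. On the size of the difference, the blind forecast of 1.5 kcal/mol for the gap by which the 3-chlorophenyl member would lie below the other, both barriers taken in electronic energy above the separated molecules at ωB97M-V/def2-TZVP//B3LYP-D3(BJ)/def2-SVP in the gas phase, came out 5.1 kcal/mol too large. In the calculation, the barrier in electronic energy above the separated molecules at ωB97M-V/def2-TZVP//B3LYP-D3(BJ)/def2-SVP in the gas phase of the 3-chlorophenyl member lies 3.6 kcal/mol above that of the ethyl member. At the end of the path stands the product ring, and the reaction energy in electronic energy between the separate, relaxed molecules of the two sides at ωB97M-V/def2-TZVP//B3LYP-D3(BJ)/def2-SVP in the gas phase for the ethyl member, -77.2 kcal/mol, is lower than that for the 3-chlorophenyl member, -70.2 kcal/mol.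

Now the transition states. The bond orders are of Wiberg's kind, in the IAO basis, at B3LYP-D3(BJ)/def2-SVP. The transition state is early in both members, and the two members are about the same in the share of its change in bond order that N2-C6 has made and the share of its change in bond order that N7-C8 has made, all at the transition state. The bond to look at next is N2-C6, on the atom that bears the varied group. N2-C6 at the transition state of the ethyl member, 2.07 Å, is shorter than that bond at the transition state of the 3-chlorophenyl member, 2.13 Å. The other new bond is N7-C8, at the end of the azide away from the varied group. N7-C8 at the transition state of the ethyl member, 2.26 Å, is longer than that bond at the transition state of the 3-chlorophenyl member, 2.15 Å. Each member's own two bonds can also be set side by side. N7-C8 at the transition state of the ethyl member, 2.26 Å, is longer than N2-C6, 2.07 Å. N2-C6 at the transition state of the 3-chlorophenyl member, 2.13 Å, and N7-C8, 2.15 Å, are about the same, and at the transition state of the 3-chlorophenyl member, N2-C6 and N7-C8 are about equally far along.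

Does the N7-C8 distance at the transition state go along with the barrier in this pair?

In this pair the lower barrier in electronic energy above the separated molecules at ωB97M-V/def2-TZVP//B3LYP-D3(BJ)/def2-SVP in the gas phase goes with the longer N7-C8 distance at the transition state.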